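What changes when these two molecules meet, and how high is the barrier of the step? Let us read the groups at the reacting atoms off the drawing: `N=[C:7]=[CH2:8].C=C(C)[C:1](=C)[NH2:4]>>[H]/N=[C:7](/[CH2:8][C:1](=C)C(=C)C)[NH2:4]`. A carbon-carbon bond forms, a carbon-nitrogen bond forms, a carbon-nitrogen bond breaks and a carbon-carbon double bond becomes a single bond: this step and the other members of its class, steps that start from two molecules, taken from a public data set and computed anew, share this pattern of bonds. Of a structure only the changing bonds, and which of them have an atom in common, decide on membership; 10 non-hydrogen atoms is the largest member's size.

One molecule is a chain of three heavy atoms: a methylene end, C8, is double-bonded to C7, and C7 is double-bonded in turn to a nitrogen that carries one hydrogen. The other molecule is a diene. C1 is one of its two inner carbons: it bears an amino group with N4, a methylene end through a double bond, and the other inner carbon, which carries a methyl group and a second methylene end. Neither C1 nor C7 carries a hydrogen, while C8 and N4 carry two each.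

The link between the two molecules is carbon to carbon: C8-C1 forms, joining the methylene end of the chain to the amino-bearing carbon of the diene. C7-N4 forms, C1-N4 breaks, and C8-C7 drops to a single bond. At the saddle point the reacting atoms C1, N4, C7 and C8 form a ring of four atoms. In the product, C7 bears N4 beside its doubly bonded nitrogen, and C8 is a methylene bridge from C7 to C1, standing on C1 where N4 stood.

The two barriers are taken from the separated molecules; one level serves throughout, B3LYP-D3(BJ)/def2-SVP, for geometries and harmonic frequencies too; free energies are for ideal gases at 1 atm each, 298.15 K; in this class two molecules meet at the saddle point. A Gibbs free energy of activation adds to the electronic barrier the changes in zero-point energy, thermal enthalpy and, times minus the temperature, entropy. In free energy the barrier of this step reads 70.3 kcal/mol, in electronic energy 57.1 kcal/mol: they differ by the correction, +13.2 kcal/mol. The entropy term alone comes to +13.1 kcal/mol: at the saddle point two molecules move as one unit, and free motion has turned into vibration. The class is counted over 210 steps: their median correction is +14.1 kcal/mol, and four in five of them fall between +12.6 kcal/mol and +15.5 kcal/mol; the step told here lies inside that range. The rule to carry over: electronic barrier plus 14.1 kcal/mol gives the barrier in free energy, within 1.5 kcal/mol for at least four in five counted steps. Here: 71.2 kcal/mol by the sum, 70.3 kcal/mol by the calculation: 0.9 kcal/mol apart, inside the margin.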